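Let us begin at the reactant end of the path, before any bond has started to change. What do you have in front of you? Two separate molecules, and with labels on the reacting atoms the step reads `O=[C:7]=[C:6](C(F)(F)F)C(F)(F)F.[CH:3]#[CH:2]>>O=[C:7]1[C:6](C(F)(F)F)(C(F)(F)F)[CH:2]=[CH:3]1`. As drawn, from left to right, this step is a [2+2] cycloaddition of a ketene with an alkyne to a cyclobutenone.

Take the ketene, `O=[C:7]=[C:6](C(F)(F)F)C(F)(F)F`. C7 carries the oxygen through a double bond and is joined to C6 through another double bond, so C7 has two neighbours and no hydrogen. What sits on C6? Two trifluoromethyl groups, and no hydrogen at all. Those groups stand directly on one reacting atom and next to the other, C7. Now take the alkyne, `[CH:3]#[CH:2]`. C3 and C2 share a triple bond, and each carries one hydrogen and nothing else. As drawn, these two carbons differ by their labels alone, and the alkyne brings no substituent beyond hydrogen.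

Which bonds change? Two new bonds form, and each joins a ketene carbon to an alkyne carbon. C6-C2 forms, a new bond from the carbon with the trifluoromethyl groups to one end of the alkyne. C7-C3 forms, a new bond from the carbon with the oxygen to the other end. Nothing breaks outright in the drawing, and two bonds change their order. C6-C7 drops to a single bond. C3-C2 is a triple bond on the left of the arrow and a double bond on the right.

Now walk around the product, `O=[C:7]1[C:6](C(F)(F)F)(C(F)(F)F)[CH:2]=[CH:3]1`. Go from C7 to C6, on to C2, on to C3 and back to C7, so a ring of four atoms closes. What does each of these atoms carry now? C7 keeps its double bond to oxygen and has C6 and C3 as ring neighbours. C6 keeps both trifluoromethyl groups and now has four carbon neighbours. C2 and C3 each keep their one hydrogen and share the ring double bond. C3 stands next to the carbon with the oxygen, and C2 stands next to the carbon with the two trifluoromethyl groups.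

At B3LYP-D3(BJ)/def2-SVP in the gas phase: electronic energies, counted from the complex of the two partners; a bond's progress is the share made of its change in Wiberg bond order between the path's two ends. 31.1 kcal/mol up to the saddle point, -40.4 kcal/mol from end to end of the path. At the saddle point C6-C2 measures 2.55 Å (bond order 0.23) and C7-C3 measures 1.68 Å (bond order 0.64). 43%: so far, on the mean, the two forming bonds have come at the saddle point; over 39 steps of the class, computed alike, the median is 42%, and the middle eight tenths run from 29% to 46%: this step lies inside that span. Halved at the median of their reaction energies, -40.0 kcal/mol, these steps show a median of 36% at the saddle points of the more downhill half and of 45% in the other half: in this class the bonds have come less far at the saddle points of the more downhill steps; this step is of the more downhill half. Over 154 classes computed alike the classes' saddle points lie at a median of 26% in the most downhill third of the classes, by their median reaction energies (-108.0 kcal/mol to -35.0 kcal/mol), of 39% in the middle third and of 51% in the third at the uphill end (-10.0 kcal/mol to +38.3 kcal/mol); this step's class, at -40.0 kcal/mol, stands in the first third; for related steps textbooks know this direction, the more downhill the earlier the saddle point, as the Hammond postulate. Of every 100 steps of this step's class 0 have the bond in C6-C2's place further along at the saddle point, 97 the one in C7-C3's place, and in 3 the two are level or no call can be made; in this step C7-C3 is the further along. On a next step of this step's class allow for 13 points to either side of the class's median: eight of ten or more of its steps lie within that; less far the more downhill that next step is.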